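Start with who sits where in `CS(=O)(=O)[N:5]=[N+:1]=[N-:6].CC[C:3]#[CH:4]>>CC[c:3]1[n:5](S(C)(=O)=O)[n:1][n:6][cH:4]1`. N5 carries the methanesulfonyl group, N1 is the middle nitrogen of the azide chain with its formal plus charge, and N6 is the end nitrogen with its formal minus charge. On the other partner, C3 carries the ethyl group and C4 carries one hydrogen. Reading across to the product, N5 is bonded to C3 and N6 to C4, so the methanesulfonyl group and the ethyl group end up on neighbouring ring atoms, and the hydrogen stays on C4. Two new bonds form, N5-C3 and N6-C4, and the product is a ring of five atoms: C3, N5, N1, N6 and C4.

The step drawn here, read from left to right, is a 1,3-dipolar cycloaddition of an azide to an alkyne.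

Anyone deciding whether to set this up wants two numbers: how high is the barrier, and how much energy does the step give back? A second question sits behind those: how much do the numbers depend on the level of theory used to get them?

The geometries come from one level, B3LYP-D3(BJ)/def2-SVP. The saddle point, where the reacting atoms form a ring of five atoms, and the minima on both sides were optimised there. Every other level here is a single point on those geometries.

To put numbers on the step, what follows is electronic energy at B3LYP-D3(BJ)/def2-SVP in the gas phase, with each barrier counted from the separated molecules, wherever nothing else is named. The calculation gives a barrier of 12.1 kcal/mol in electronic energy above the separated molecules at B3LYP-D3(BJ)/def2-SVP in the gas phase. The step as a whole comes with a reaction energy of -69.6 kcal/mol in electronic energy between the separate, relaxed molecules of the two sides at B3LYP-D3(BJ)/def2-SVP in the gas phase.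

What happens with B3LYP-D3(BJ)/6-31G(d), where only the basis set is different? That single point comes to a barrier of 10.5 kcal/mol in electronic energy above the separated molecules at B3LYP-D3(BJ)/6-31G(d)//B3LYP-D3(BJ)/def2-SVP in the gas phase. For the whole step it has a reaction energy of -69.8 kcal/mol in electronic energy between the separate, relaxed molecules of the two sides at B3LYP-D3(BJ)/6-31G(d)//B3LYP-D3(BJ)/def2-SVP in the gas phase. Set against B3LYP-D3(BJ)/def2-SVP, B3LYP-D3(BJ)/6-31G(d)//B3LYP-D3(BJ)/def2-SVP lowers the barrier, counted from the separated molecules, by 1.6 kcal/mol; both barriers are in electronic energy in the gas phase.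

Next comes a different method and basis set together, PBE0-D3(BJ)/def2-TZVP. On those same geometries the calculation arrives at a barrier of 15.4 kcal/mol in electronic energy above the separated molecules at PBE0-D3(BJ)/def2-TZVP//B3LYP-D3(BJ)/def2-SVP in the gas phase. The ring closure comes with a reaction energy of -69.5 kcal/mol in electronic energy between the separate, relaxed molecules of the two sides at PBE0-D3(BJ)/def2-TZVP//B3LYP-D3(BJ)/def2-SVP in the gas phase. Set against B3LYP-D3(BJ)/def2-SVP, PBE0-D3(BJ)/def2-TZVP//B3LYP-D3(BJ)/def2-SVP raises the barrier, counted from the separated molecules, by 3.3 kcal/mol; both barriers are in electronic energy in the gas phase.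

Two levels remain, and they share a method and differ in basis set. What does ωB97X-D/6-311+G(d,p) give? The answer is a barrier of 17.5 kcal/mol in electronic energy above the separated molecules at ωB97X-D/6-311+G(d,p)//B3LYP-D3(BJ)/def2-SVP in the gas phase, along with a reaction energy of -68.7 kcal/mol in electronic energy between the separate, relaxed molecules of the two sides at ωB97X-D/6-311+G(d,p)//B3LYP-D3(BJ)/def2-SVP in the gas phase. Set against B3LYP-D3(BJ)/def2-SVP, ωB97X-D/6-311+G(d,p)//B3LYP-D3(BJ)/def2-SVP raises the barrier, counted from the separated molecules, by 5.4 kcal/mol; both barriers are in electronic energy in the gas phase.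

That leaves ωB97X-D/def2-TZVP. The last single point gives a barrier of 20.4 kcal/mol in electronic energy above the separated molecules at ωB97X-D/def2-TZVP//B3LYP-D3(BJ)/def2-SVP in the gas phase, along with a reaction energy of -65.2 kcal/mol in electronic energy between the separate, relaxed molecules of the two sides at ωB97X-D/def2-TZVP//B3LYP-D3(BJ)/def2-SVP in the gas phase. Set against B3LYP-D3(BJ)/def2-SVP, ωB97X-D/def2-TZVP//B3LYP-D3(BJ)/def2-SVP raises the barrier, counted from the separated molecules, by 8.3 kcal/mol; both barriers are in electronic energy in the gas phase.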